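`C[C@H:1]1[CH:3]=[C:4](C=O)[CH2:6][C:7]1=[O:2]>>C/[CH:1]=[CH:3]/[C:4](C=O)=[CH2:6].[C-:7]#[O+:2]`

`C[C@@H:1]1[CH:3]=[C:4](c2ccccn2)[CH2:6][C:7]1=[O:2]>>C/[CH:1]=[CH:3]/[C:4](c1ccccn1)=[CH2:6].[C-:7]#[O+:2]`

As drawn, from left to right, either reaction is a cheletropic loss of carbon monoxide from a cyclic ketone to a diene.

The formyl member and the 2-pyridyl member share one five-membered carbon ring, made up of C1, C3, C4, C6 and C7. C7 is the ketone carbon and carries O2 by a double bond; C3 and C4 are joined by the ring's carbon-carbon double bond; C6 is a methylene carbon between C4 and C7; and C1, between C7 and C3, bears a methyl group and a hydrogen. The bonds that change are also shared. C1-C7 and C6-C7 break, the two ring bonds at the ketone carbon, and no new bond forms. C1-C3 rises to a double bond, C4-C6 rises to a double bond, C7-O2 rises to a triple bond, and C3-C4 drops to a single bond. The one group that differs stands on C4: a formyl group in the formyl member, and in the 2-pyridyl member a pyridine ring joined through the carbon next to its nitrogen. C4 is in neither breaking bond; it is bonded directly to C6, which loses its bond to C7. The products are carbon monoxide, made of C7 and O2, and an open-chain diene with the chain C1, C3, C4, C6, which keeps the methyl group on C1 and the varied group on C4.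

Both members' barriers are counted from the reactant at its lowest located minimum; which barrier is the lower is said only for gaps over 1.0 kcal/mol; electronic energy and the level B3LYP-D3(BJ)/def2-SVP hold for every barrier here; one set of geometries, from the gas phase, serves both media. For the formyl member the barrier in the gas phase is 49.6 kcal/mol, for the 2-pyridyl member it is 52.0 kcal/mol: the formyl member has the lower one, by 2.4 kcal/mol. In a conductor-like polarizable continuum model of acetonitrile the barrier is 51.4 kcal/mol for the formyl member and 54.1 kcal/mol for the 2-pyridyl member, a gap of 2.7 kcal/mol with the formyl member as the lower. The barriers move by +1.8 kcal/mol for the formyl member and by +2.1 kcal/mol for the 2-pyridyl member between the gas phase and the conductor-like model of acetonitrile; the gap between the two, counted as the 2-pyridyl member's barrier less the formyl member's, changes from +2.4 kcal/mol to +2.7 kcal/mol, by 0.3 kcal/mol. For the 320 pairs counted in this class, which 264 reactions make up, the sizes of the moves have these medians: 2.0 kcal/mol for a barrier, 0.3 kcal/mol for a gap; for eight of ten gaps the move is 0.6 kcal/mol or less; the order that is called in the gas phase, in 131 pairs, stands in the conductor-like model of acetonitrile in 116, is turned round in none and is too close to call in 15; this pair is among those counted. With a further pair of the class in view, the gap in the gas phase stands for the gap in the conductor-like model of acetonitrile, give or take 0.6 kcal/mol in eight cases of ten; a single barrier is another matter: its median move, 2.0 kcal/mol, is at least twice the gap's, 0.3 kcal/mol; the 0.6 kcal/mol comes from the spread of the gaps' moves and holds nothing of the error of the continuum model. Worked on this pair: a move of 0.3 kcal/mol, within the 0.6 kcal/mol that eight of ten keep; the pair's order holds: the formyl member has the lower barrier in the gas phase and in the conductor-like model of acetonitrile.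

How often such an estimate holds was counted on some computed cases of the class; for further cases it may hold less often.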